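Start with what the forecaster could see, and what it could not. It had the two structures, the open chain `C[C:1](=[C:9]=O)/[CH:5]=[CH:3]/O` and the ring `C[C:1]1=[CH:5][CH:3](O)[C:9]1=O`, together with the bonds that change. It had no energy, no distance and no bond order from any calculation.

What do the drawings tell you on their own? C9 is the middle carbon of the ketene unit, joined to C1, and C1 also carries the methyl group. C1 is joined to C5, and C5 to C3, which bears the hydroxyl group. The new bond C3-C9 forms, so a four-membered ring closes. Along with it C1-C9 drops to a single bond. C3-C5 drops to a single bond too, and C1-C5 rises to a double bond. The oxygen on C9 ends as the oxygen of a ring ketone.

Now the reasoning. The forecaster pictured C9 as the electrophilic end and mistook C3 for the end enriched by the hydroxyl lone pair, which in an enol mainly feeds the far carbon, here C5. It reasoned that the supposed push of electrons onto C3 should make the closure easier. The forecaster argued that the hydroxyl group would also stabilise the open chain by extending its conjugation, and it thought that the small ring would give back little on closing. Weighing these, the forecaster expected a middling barrier. For the forming bond it assumed a length of the kind it thought typical of such closures. The forecaster judged that the saddle point should lie neither near the start nor near the end, so its guess was central.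

Then you turn to the calculation, and geometry comes first. How close have the two ends come? The optimised saddle point, where the reacting atoms make a ring of four, has a C3-C9 distance of 2.10 Å at the transition state, and the closed ring has a C3-C9 distance of 1.57 Å at the product end of the path. On that length: the blind forecast of 2.05 Å for C3-C9 at the transition state is 0.05 Å shorter than the calculated value and counts as a hit. The motion along the path shows up as a single imaginary frequency of 607i cm-1, and the path has a single stage.

How high is the climb? A convention is needed before any energy: barriers are counted from the minimum at the reactant end of the path; unless something else is named they are given in electronic energy, in the gas phase, at ωB97M-V/def2-TZVP//B3LYP-D3(BJ)/def2-SVP. You can look at the method dependence in one sweep: keeping the structures of the saddle point and of the minima on both sides as B3LYP-D3(BJ)/def2-SVP gave them, the barrier in electronic energy above the minimum at the reactant end of the path in the gas phase is 24.2 kcal/mol at B3LYP-D3(BJ)/def2-SVP, 26.7 kcal/mol at M06-2X/def2-TZVP and 25.1 kcal/mol at ωB97M-V/def2-TZVP. For the height, the blind forecast of 23.0 kcal/mol for the barrier in electronic energy above the minimum at the reactant end of the path at ωB97M-V/def2-TZVP//B3LYP-D3(BJ)/def2-SVP in the gas phase lies 2.1 kcal/mol under the calculated value. Between the two ends the calculation finds a reaction energy of -1.6 kcal/mol in electronic energy between the minima at the two ends of the path at ωB97M-V/def2-TZVP//B3LYP-D3(BJ)/def2-SVP in the gas phase.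

Where along the way does the saddle point stand? A word on the measures is due here: the charges are IAO charges and the bond orders are of Wiberg's kind, in the IAO basis, at B3LYP-D3(BJ)/def2-SVP. The new bond shows a bond order of 0.41 for C3-C9 at the transition state, and C3-C9 has covered 43% of the way to its product bond order. Around the ring you find a bond order of 1.31 for C1-C9, a bond order of 1.41 for C1-C5 and a bond order of 1.30 for C3-C5. The blind forecast that the transition state would be central holds: this is a central transition state.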